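`CC(=O)[CH:7]=[N+:5]=[N-:1].C/[CH:6]=[N:2]/C`

Five atoms, C7, N5, N1, N2 and C6, make up the ring of reacting atoms at the saddle point of this step: `CC(=O)[CH:7]=[N+:5]=[N-:1].C/[CH:6]=[N:2]/C>>CC(=O)[C@@H:7]1[N:5]=[N:1][N:2](C)[C@H:6]1C`. As drawn, from left to right, this step is a 1,3-dipolar cycloaddition of a diazo compound to an imine.

The diazo compound `CC(=O)[CH:7]=[N+:5]=[N-:1]` has a chain of three reacting atoms: C7, then N5, then N1. C7 carries one hydrogen and an acetyl group, joined through its carbonyl carbon. As drawn, a double bond links C7 to N5 and another links N5 to N1. N5 bears a formal positive charge and N1 a formal negative charge, and the molecule as a whole is neutral. The imine `C/[CH:6]=[N:2]/C` has two reacting atoms, C6 and N2, linked by a double bond. C6 carries one hydrogen and a methyl group, while N2 carries a methyl group and no hydrogen. The two methyl groups are drawn trans across C6-N2, and neither atom of this double bond bears a formal charge.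

Two bonds form between the molecules. C7-C6 is a new carbon-carbon bond, joining the carbon of the diazo unit to the carbon of the imine. N1-N2 is a new nitrogen-nitrogen bond, joining the terminal nitrogen of the diazo unit to the imine nitrogen. C7-N5 drops to a single bond, and C6-N2 drops to a single bond. N5-N1 is drawn as a double bond on both sides of the arrow, and the drawn product carries no formal charge on N5 or N1.

The product `CC(=O)[C@@H:7]1[N:5]=[N:1][N:2](C)[C@H:6]1C` contains a new ring of five atoms, three nitrogens in a row and two carbons. In it, C7 bears the acetyl group and one hydrogen, C6 bears a methyl group and one hydrogen, and N2 bears its methyl group. C7 and C6 are both drawn as stereocentres.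

Both barriers count from the separated molecules, at B3LYP-D3(BJ)/def2-SVP, with geometries and harmonic frequencies of that level, as ideal gases at 298.15 K and 1 atm each; in this class two molecules meet at the saddle point. A Gibbs free energy of activation adds to the electronic barrier the changes in zero-point energy, thermal enthalpy and, times minus the temperature, entropy. In electronic energy 21.4 kcal/mol, in free energy 35.6 kcal/mol: this reaction's correction comes to +14.2 kcal/mol. By itself the entropy term is +13.5 kcal/mol: two molecules that moved freely are one unit at the saddle point, and that motion is now vibration. In the 54 reactions counted for this class the median correction is +14.7 kcal/mol, four in five from +13.8 kcal/mol to +15.8 kcal/mol; here it lies inside that range. What to try on a further reaction of the class: add 14.7 kcal/mol, allow a margin of 1.1 kcal/mol; at least four cases in five stayed inside that. Here: 36.1 kcal/mol by the sum, 35.6 kcal/mol by the calculation: 0.5 kcal/mol apart, inside the margin.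

How often such an estimate holds was counted on some computed cases of the class; for further cases it may hold less often.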